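Let us start with what you can see on the page. Here is your alkene, `O=[N+]([O-])[C:6]1=[CH:8]CCC1`. It is a ring of five carbons with one double bond, between C6 and C8. Which groups sit on those two atoms? C6 carries the nitro group, and C8 carries a hydrogen. Its partner is `[N-:7]=[N+:9]=[O:3]`, a chain of three atoms: N7 at one end, N9 in the middle, O3 at the other end. N7 bears the formal negative charge and N9 the formal positive charge.

So what can these two do? Each end of the chain can bond to one carbon of the double bond, and you have two ways to match them. Here is the path called nitro-bearing carbon at oxygen: `[N-:7]=[N+:9]=[O:3].O=[N+]([O-])[C:6]1=[CH:8]CCC1>>O=[N+]([O-])[C@:6]12CCC[C@H:8]1[N:7]=[N:9][O:3]2`. Two bonds form, O3-C6 and N7-C8. Here is the path called nitro-bearing carbon at nitrogen: `[N-:7]=[N+:9]=[O:3].O=[N+]([O-])[C:6]1=[CH:8]CCC1>>O=[N+]([O-])[C@@:6]12CCC[C@@H:8]1[O:3][N:9]=[N:7]2`. Two bonds form here as well, O3-C8 and N7-C6. Either way a new ring of five atoms closes on the old ring, and the bond between C6 and C8 drops to a single bond, as does the bond between N9 and O3. Read the two products and you see the whole difference: on one path O3 ends up on the nitro-bearing carbon, on the other path N7 does.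

Which pairing should you pick from the structures alone? The forecaster reasoned that the nitro group would pull density out of the double bond and leave C8 as the electrophilic carbon. It reasoned that N7 would be the nucleophilic end of the chain and O3 the poorer donor, a premise that is probably mistaken, since in nitrous oxide the oxygen is usually the nucleophilic end. On that premise, the forecaster expected that N7 on C8 with O3 on C6 would be the better matched pairing, and that this nitro-bearing carbon at oxygen path would have the lower barrier. The forecaster thought that the reverse pairing would lie noticeably higher, and it guessed a figure for that gap.

The setting, unless another is named: electronic energy, ωB97M-V/def2-TZVP//B3LYP-D3(BJ)/def2-SVP, the gas phase, with a barrier measured from the separated molecules. The blind forecast that the nitro-bearing carbon at oxygen path would have the lower barrier does not hold: the barrier in electronic energy above the separated molecules at ωB97M-V/def2-TZVP//B3LYP-D3(BJ)/def2-SVP in the gas phase on the nitro-bearing carbon at nitrogen path, 27.0 kcal/mol, is lower than that on the nitro-bearing carbon at oxygen path, 28.4 kcal/mol. As for the size of the gap, the blind forecast of 4.0 kcal/mol for the gap by which the nitro-bearing carbon at oxygen path would lie below the other, both barriers taken in electronic energy above the separated molecules at ωB97M-V/def2-TZVP//B3LYP-D3(BJ)/def2-SVP in the gas phase, came out 5.4 kcal/mol too large.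

Now set the two paths next to each other. The barrier in electronic energy above the separated molecules at ωB97M-V/def2-TZVP//B3LYP-D3(BJ)/def2-SVP in the gas phase of the nitro-bearing carbon at nitrogen path lies 1.4 kcal/mol below that of the nitro-bearing carbon at oxygen path. The nitro-bearing carbon at nitrogen path is favoured over the nitro-bearing carbon at oxygen path, of the paths computed.

What do the two saddle points look like? The bond orders are of Wiberg's kind, in the IAO basis, at B3LYP-D3(BJ)/def2-SVP. Look at the nitro-bearing carbon at oxygen path: O3-C6 stands at 30% of its change in bond order at the transition state of the nitro-bearing carbon at oxygen path, and N7-C8 stands at 48% of its change in bond order. N7-C8 is further along than O3-C6 at the transition state of the nitro-bearing carbon at oxygen path. And on the other path? O3-C8 stands at 39% of its change in bond order at the transition state of the nitro-bearing carbon at nitrogen path, and N7-C6 stands at 40% of its change in bond order.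

How do the two compare as a whole? The mean share of their change in bond order that the two forming bonds have made at the transition state of the nitro-bearing carbon at oxygen path, 39%, and that at the transition state of the nitro-bearing carbon at nitrogen path, 40%, are about the same. Then take the balance between the forming bonds: the synchronicity at the transition state of the nitro-bearing carbon at nitrogen path, 0.98, is larger than that at the transition state of the nitro-bearing carbon at oxygen path, 0.78. Where do the saddle points stand along the way? The transition state is early in both paths.

Now turn to the two products: the reaction energy in electronic energy between the separate, relaxed molecules of the two sides at ωB97M-V/def2-TZVP//B3LYP-D3(BJ)/def2-SVP in the gas phase on the nitro-bearing carbon at oxygen path, -15.2 kcal/mol, is lower than that on the nitro-bearing carbon at nitrogen path, -12.3 kcal/mol.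

One more look at the barriers, now at the level of the optimised geometries: the barrier in electronic energy above the separated molecules at B3LYP-D3(BJ)/def2-SVP in the gas phase on the nitro-bearing carbon at oxygen path, 23.3 kcal/mol, and that on the nitro-bearing carbon at nitrogen path, 22.4 kcal/mol, are about the same.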